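Where does this bicyclic ether come apart, and what leaves it? Look at the reacting atoms in `CC(C)O[C@H:2]1[CH2:8][C@@H:9]2[CH:1]=[CH:4][C@H:3]1[CH:7]=[CH:6]2>>CC(C)O[CH:2]=[CH2:8].[cH:9]1[cH:1][cH:4][cH:3][cH:7][cH:6]1`. C2 carries an isopropoxy group through its oxygen, along with one hydrogen, and its neighbour C8 is a methylene with two hydrogens. C9 and C3, the two bridgeheads, each hold one hydrogen and bear no substituent. As drawn, from left to right, this step is a retro-Diels-Alder loss of an alkene from a bicyclooctadiene to an arene.

The reactant, `CC(C)O[C@H:2]1[CH2:8][C@H:9]2[CH:6]=[CH:7][C@@H:3]1[CH:4]=[CH:1]2`, has three two-carbon bridges linking C9 to C3: C1-C4 and C7-C6, both drawn double, and the saturated C8-C2. On the product side stand two separate molecules. One is isopropyl vinyl ether, `[CH2:8]=[CH:2]OC(C)C`, built on C2 and C8, with the isopropoxy group on C2. The other is benzene, `[cH:9]1[cH:1][cH:4][cH:3][cH:7][cH:6]1`, made up of C9, C1, C4, C3, C7 and C6, each with one hydrogen. Two bonds break: C9-C8 and C3-C2. No new bond joins atoms that were apart in the reactant. C2-C8 rises to a double bond.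

All energies are electronic energies in the gas phase; one set of geometries, optimised at B3LYP-D3(BJ)/def2-SVP, serves both levels; a reaction energy is the difference between the separate, relaxed molecules of the two sides. The reaction energy of this step is -9.4 kcal/mol at B3LYP-D3(BJ)/def2-SVP, -15.4 kcal/mol at B3LYP-D3(BJ)/def2-TZVP: the reaction energy shifts by -6.0 kcal/mol. Among the 174 steps counted for this class, the median shift is -6.1 kcal/mol and eight of ten fall between -6.5 kcal/mol and -5.8 kcal/mol; this step, one of those counted, lies inside that span. On a further step of the class, take 6.1 kcal/mol off its reaction energy at B3LYP-D3(BJ)/def2-SVP to estimate the one at B3LYP-D3(BJ)/def2-TZVP; 0.4 kcal/mol is the margin, as far as that span reaches from the median; what the margin covers is the shift's spread among the counted steps, not the error of either level. On this step: -9.4 kcal/mol less 6.1 kcal/mol gives -15.5 kcal/mol; at B3LYP-D3(BJ)/def2-TZVP the calculation gives -15.4 kcal/mol, a gap of 0.1 kcal/mol, inside the margin; if the 6.1 kcal/mol is left out, the gap comes to 6.0 kcal/mol. B3LYP-D3(BJ)/def2-TZVP puts this step's reaction energy too low: on the same geometries ωB97M-V/def2-TZVP gives -4.3 kcal/mol.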